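Look at the ring partner, `C[C:1]1=[CH:2]CCCC1=O`, and start at its carbon-carbon double bond. C1 carries a methyl group and is bonded directly to the ketone carbon. C2 carries one hydrogen and is bonded to a ring methylene. The ketone carbon is bonded to C1 and to another ring methylene, and C2 has no direct link to it. The ring has six atoms. What about the other partner? It is `[CH2:7]=[O+:8][O-:3]`, an open chain of three heavy atoms: the methylene end C7, then O8 with a formal positive charge, then O3 with a formal negative charge. O8 stands between C7 and O3.

The whole reaction, as drawn, is `[CH2:7]=[O+:8][O-:3].C[C:1]1=[CH:2]CCCC1=O>>C[C@@:1]12C(=O)CCC[C@@H:2]1[O:3][O:8][CH2:7]2`.

Where does each end of that chain land? Read the labels in the product. C7 is now bonded to C1, the carbon with the methyl group, and O3 is now bonded to C2, the carbon with the hydrogen. So two bonds form in the same step, C7-C1 and O3-C2. C7-O8 drops to a single bond, and C1-C2 drops to a single bond. O8 stays bonded to both C7 and O3.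

What has been built? Walk around the product, `C[C@:1]12[CH2:7][O:8][O:3][C@H:2]1CCCC2=O`: C1, C2, O3, O8, C7 and back to C1. That new ring has five atoms, two of them oxygens next to each other. The six-membered carbon ring stays, the ketone stays, and the two rings now share one bond. C1 has four carbon neighbours: the methyl carbon, the ketone carbon, C2 and C7. C2 keeps its hydrogen and its ring methylene, and it has C1 and O3 as its other neighbours.

One saddle point links the two sides of this step, and it has the exo shape. How high is it?

Energies are electronic, at B3LYP-D3(BJ)/def2-SVP; the barrier is counted from the complex of the two partners; each number in a solvent rests on single points at the gas-phase geometries and is set against the gas phase; 0.5 kcal/mol or less counts as about the same.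

For this step the calculation gives a barrier of 1.1 kcal/mol in the gas phase.

Acetonitrile raises the barrier by 0.9 kcal/mol in the conductor-like model and raises it by 0.8 kcal/mol in SMD.

Toluene raises the barrier by 0.5 kcal/mol in the conductor-like model and raises it by 0.4 kcal/mol in SMD: both count as about the same as in the gas phase.

In the conductor-like model the barrier comes out about the same in acetonitrile and in toluene: 0.4 kcal/mol apart.

The charges are IAO charges.

The labelled atoms are C1 and C2 of the ring double bond and C7, O8 and O3 of the open chain; C7-C1 and O3-C2 form, and C7-O8 and C1-C2 drop to single bonds.

At the transition state the labelled atoms bear about as much charge, signs aside, as at the reactant end of the path.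

In every 100 steps computed alike whose labelled atoms bear about as much charge, signs aside, at the transition state, acetonitrile in the conductor-like model lowers the barrier in 51, raises it in 16 and leaves it about the same in 33: this step belongs to the 16 with the higher barrier; in SMD acetonitrile raises this step's barrier.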